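Two bonds have to be made in `c1ccc([C:1]#[N+:9][CH2-:7])cc1.FC[C:8]#[CH:4]>>FC[C:8]1=[CH:4][C:1](c2ccccc2)=[N:9][CH2:7]1`: C1-C4 and C7-C8, and the drawing shows none broken outright. The step drawn here, read from left to right, is a 1,3-dipolar cycloaddition of a nitrile ylide to an alkyne. The left side holds two molecules. The ylide `c1ccc([C:1]#[N+:9][CH2-:7])cc1` is an open chain of three heavy atoms: C1 carries the phenyl ring and is triply bonded to N9, which bears a formal positive charge, and N9 is singly bonded to C7, a methylene end with a formal negative charge. The alkyne `FC[C:8]#[CH:4]` has a triple bond between C4, which carries one hydrogen, and C8, which carries the fluoromethyl group. The right side holds one molecule, `FC[C:8]1=[CH:4][C:1](c2ccccc2)=[N:9][CH2:7]1`, a neutral five-membered ring of four carbons and one nitrogen. The new bond C1-C4 joins the phenyl-bearing carbon of the ylide to the hydrogen-bearing carbon of the alkyne. The new bond C7-C8 joins the methylene end to the carbon with the fluoromethyl group. On the product side, C4-C8 is a double bond in the ring, and C1 and N9 are joined by a second double bond, with the formal charges of the ylide gone. All energies are electronic energies in the gas phase; a reaction energy is the difference between the separate, relaxed molecules of the two sides; both levels are run on one set of geometries, from B3LYP-D3(BJ)/def2-SVP. For this step the calculation gives a reaction energy of -96.1 kcal/mol at B3LYP-D3(BJ)/def2-SVP and of -98.7 kcal/mol at ωB97M-V/def2-TZVP; the shift is -2.6 kcal/mol. Over 296 counted steps of this class, the same change of level shifts the reaction energy by -2.9 kcal/mol in the median, by -4.5 kcal/mol to -2.2 kcal/mol in eight of ten; this step is among those counted and lies inside that span. For a further step in this class, its reaction energy at B3LYP-D3(BJ)/def2-SVP less 2.9 kcal/mol stands for the one at ωB97M-V/def2-TZVP; 1.6 kcal/mol is the margin, as far as that span reaches from the median; what the margin covers is the shift's spread among the counted steps, not the error of either level. For this step the rule yields -96.1 kcal/mol less 2.9 kcal/mol, that is -99.0 kcal/mol; the calculation at ωB97M-V/def2-TZVP has -98.7 kcal/mol, 0.3 kcal/mol away, inside the margin.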